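`[CH:7]#[N+:1][NH-:9].Fc1ccccc1C[C:6]#[CH:8]`

The single change sits on the alkyne partner. Its internal alkyne carbon, C6, carries a methylene, and on that methylene stands a 2-fluorophenyl group in one member and a benzyl group in the other. The 2-fluorophenyl member, with labels on the reacting atoms, is drawn as `[CH:7]#[N+:1][NH-:9].Fc1ccccc1C[C:6]#[CH:8]>>Fc1ccccc1C[c:6]1[nH:9][n:1][cH:7][cH:8]1`. The benzyl member keeps the partner `C#[N+][NH-]` and brings `C#CCCc1ccccc1` in place of `C#CCc1ccccc1F`. In the 2-fluorophenyl group the fluorine stands on the ring carbon beside the one that bears the methylene. The benzyl group puts a second methylene between the first one and an unsubstituted phenyl ring.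

What happens to the reacting atoms? The three-atom partner has C7 at one end, N1 in the middle and N9 at the other end. C7 bonds to C8, the terminal alkyne carbon, and N9 bonds to C6, so a ring of five atoms closes: C6, C8, C7, N1 and N9. Two bonds form, C7-C8 and N9-C6. The varied group stands on neither C6 nor C8, but on an atom next to C6: the methylene lies between it and C6. Does a group at that distance reach the barrier? Does it reach the bonds that form?

The barrier comes next. For all the energies below, unless the sentence names something else, read every energy as electronic energy at ωB97M-V/def2-TZVP on geometries from B3LYP-D3(BJ)/def2-SVP in the gas phase and every barrier as measured from the complex of the two partners. The calculation finds that from the benzyl member to the 2-fluorophenyl member the barrier in electronic energy above the complex of the two partners at ωB97M-V/def2-TZVP//B3LYP-D3(BJ)/def2-SVP in the gas phase goes down by 1.1 kcal/mol, from 13.4 kcal/mol to 12.3 kcal/mol.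

Now the transition state of each member, where the reacting atoms form a ring of five atoms. By bond order is meant the Wiberg bond order in the IAO basis, at B3LYP-D3(BJ)/def2-SVP. The varied group hangs on the side of C6, and the bond that closes at C6 is N9-C6. The next question is how N9-C6 stands against C7-C8, member by member. C7-C8 and N9-C6 are about equally far along at the transition state of the benzyl member, and at the transition state of the 2-fluorophenyl member, C7-C8 and N9-C6 are about equally far along.

How do the members compare in the lengths of the forming bonds and in how evenly these change? In the calculation, the two members are about the same in the C7-C8 distance, the N9-C6 distance, the mean share of their change in bond order that the two forming bonds have made and the synchronicity, all at the transition state. And where on the path does the saddle point lie? The transition state is early in both members.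

Where does the step end? The paths lead to the ring compounds `Fc1ccccc1Cc1ccn[nH]1` and `c1ccc(CCc2ccn[nH]2)cc1`. For these two ends, the reaction energy in electronic energy between the minima at the two ends of the path at ωB97M-V/def2-TZVP//B3LYP-D3(BJ)/def2-SVP in the gas phase for the benzyl member, -106.3 kcal/mol, and that for the 2-fluorophenyl member, -107.2 kcal/mol, are about the same.

The optimised structures also carry energies of their own. There the benzyl member has an 11.3 kcal/mol barrier in electronic energy above the complex of the two partners at B3LYP-D3(BJ)/def2-SVP in the gas phase for the benzyl member. The 2-fluorophenyl member has a 10.5 kcal/mol barrier in electronic energy above the complex of the two partners at B3LYP-D3(BJ)/def2-SVP in the gas phase for the 2-fluorophenyl member.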